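`c1cc(/[C:5](=C/[C@@H]2NCCC2)[C:4]([N:1]([CH2:2]C2CC2)[CH2:3]CC)=[O:6])ccc1`

I begin with the bond C4-N1, the part that moves. Here is the molecule: `c1cc(/[C:5](=C/[C@@H]2NCCC2)[C:4]([N:1]([CH2:2]C2CC2)[CH2:3]CC)=[O:6])ccc1`. C4 carries O6 and C5. N1 carries C2, with its cyclopropyl ring, and C3, with its ethyl tail. C5 is an alkene carbon bearing a phenyl ring, and its alkene partner leads to a pyrrolidine ring. What happens here is a turn about the carbon-nitrogen bond of a tertiary amide. The side of O6 is held by C2 before the turn and by C3 after the turn. I want one source behind every figure. Energies and geometries rest on a neural network potential, OrbMol v2.

Working from the structures, the kind of step and a remark on the starting form, with no number, the forecaster reasoned that the nitrogen lone pair fed into the carbonyl and gave C4-N1 partial double-bond character, which any turn had to break. The forecaster thought that the fully substituted alkene carbon C5 crowded whichever nitrogen substituent sat opposite O6 and strained the starting form. It also judged that the alkene gave the carbonyl some competing donation, that both effects burdened the start more than the saddle, and that the barrier therefore lay below that of a plain tertiary amide. A possible contact between the pyrrolidine nitrogen and the carbonyl was set aside as minor. C2 and C3 were both methylene groups, so the swap looked almost thermoneutral, with the end a little higher because the branched cyclopropylmethyl group was somewhat bulkier and preferred the oxygen side. At the saddle, it reasoned, the lost donation and a pyramidal nitrogen stretched the axis.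

Now I turn to the geometry. C4-N1 passes from 1.35 Å through 1.44 Å in the transition state to 1.36 Å. The sum of the three bond angles at N1 is 360° before the turn, about 340° in the transition structure and 360° after the turn. The dihedral angle O6-C4-N1-C3 goes from about 180° through 64° at the saddle to about 0°. At the saddle point C2 and C3 straddle the carbonyl plane and lean toward O6. The guess for the axis at the saddle point, 1.45 Å, came out 0.01 Å too long.

Next come the energies. Energies are gas-phase electronic energy, counted from the starting form, if nothing else is said. The computation finds a barrier of 22.2 kcal/mol in electronic energy. The path was traced from one initial conformer. The forecast of 15.0 kcal/mol for the barrier in electronic energy turned out 7.2 kcal/mol too low. I take 22.0 kcal/mol as the free energy of activation at 298 K and one atmosphere (low modes treated after Grimme). Just one of the two paths over the top was calculated. I also note a return barrier of 21.0 kcal/mol in electronic energy. The step ends 1.2 kcal/mol above its start in electronic energy. In free energy at 298 K, end minus start is 1.1 kcal/mol. The forecast of 0.3 kcal/mol for the end minus the start in electronic energy was 0.9 kcal/mol too low. That leaves the origin of these figures. OrbMol v2 aims to copy ωB97M-V with def2-TZVPD.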